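Start with the bonds: which ones have to be made and broken between the labelled atoms of `COC(=O)[C@:9]12C[C@](C)(SC)[C@H:7]([CH:1]=[CH:3]1)[O:2][C:8]2=O>>COC(=O)[C:9]1=[CH:3][CH:1]=[CH:7][C@@](C)(SC)C1.O=[C:8]=[O:2]`? The step drawn here, read from left to right, is a retro-Diels-Alder loss of carbon dioxide from the bicyclic adduct of a 2-pyrone and an alkene. You break two bonds, C9-C8 and C7-O2. What does the left side look like? The reactant `COC(=O)[C@:9]12[CH:3]=[CH:1][C@H:7]([O:2][C:8]1=O)[C@@](C)(SC)C2` is a bicycle with C9 and C7 as its bridgeheads, and three bridges of two atoms each run between them. One bridge is C3 and C1, joined by a double bond, with C3 bound to C9 and C1 bound to C7. Another is the lactone unit, with C8 bound to C9 and O2 bound to C7, and C8 carries a carbonyl oxygen as well. The third is a methylene carbon on C9, then a carbon on C7 that bears a methyl group and a methylthio group. What stands on the reacting atoms beyond these ring bonds? C9 carries the methyl ester group, and C7, C1 and C3 carry one hydrogen each. And the right side? One product is carbon dioxide, `O=[C:8]=[O:2]`, built from C8, O2 and the carbonyl oxygen of C8, and O2-C8 rises to a double bond. The other product is `COC(=O)[C:9]1=[CH:3][CH:1]=[CH:7][C@@](C)(SC)C1`, a ring of six atoms, all of them carbon. Which bonds are new there? Every new double bond stands between atoms that are already neighbours on the left: C9-C3 rises to a double bond, C1-C7 rises to a double bond, and C3-C1 drops to a single bond. A reaction energy is the difference between the separate, relaxed molecules of the two sides; both levels are run on one set of geometries, from B3LYP-D3(BJ)/def2-SVP; all energies are electronic energies in the gas phase. For this step the calculation gives a reaction energy of -12.6 kcal/mol at B3LYP-D3(BJ)/def2-SVP and of -19.7 kcal/mol at B3LYP-D3(BJ)/def2-TZVP: a shift of -7.1 kcal/mol. In this class, with 384 steps counted, the median shift is -6.7 kcal/mol and eight of ten fall between -7.5 kcal/mol and -6.2 kcal/mol; this step, one of those counted, lies inside that span. For a further step in this class, the reaction energy at B3LYP-D3(BJ)/def2-TZVP is estimated as the one at B3LYP-D3(BJ)/def2-SVP less 6.7 kcal/mol; the margin is 0.8 kcal/mol (how far the span above reaches from its median); that margin is on the change of level alone. This step by the rule: -12.6 kcal/mol less 6.7 kcal/mol comes to -19.3 kcal/mol; at B3LYP-D3(BJ)/def2-TZVP the calculation gives -19.7 kcal/mol; the difference, 0.4 kcal/mol, is inside the margin. On the same geometries the more reliable ωB97M-V/def2-TZVP gives this step a reaction energy of -9.1 kcal/mol.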